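Student: How does this azide join this alkyne, and what happens along the way to the ring?

Tutor: Start with what the drawing itself tells you: `Fc1ccc([N:3]=[N+:2]=[N-:1])cc1.FC(F)C[C:5]#[CH:4]>>Fc1ccc(-[n:3]2[n:2][n:1][cH:4][c:5]2CC(F)F)cc1`. The azide is a chain of three nitrogens. N3 is the nitrogen bonded to a benzene ring, and that ring carries a fluorine para to N3. N2 is the middle nitrogen, with the formal positive charge, and N1 is the terminal nitrogen, with the formal negative charge. In the alkyne, C4 is the terminal carbon and bears a hydrogen, while C5 is the inner carbon. C5 bears a methylene group, and that methylene is joined to a carbon with two fluorines and one hydrogen.

As drawn, from left to right, this step is a 1,3-dipolar cycloaddition of an azide to an alkyne.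

Two bonds form, N3-C5 and N1-C4. Read the new ring around on the product side: N3, N2, N1, C4, C5, and back to N3. The product therefore holds a five-membered ring of three nitrogens and two carbons. The benzene ring stays on N3, the fluorinated chain stays on C5, and C4 keeps its hydrogen, so the two substituents stand on neighbouring ring atoms. Every atom of both reactants is present in the product, and nothing is lost.

Now let us follow the path from the reactant end, watching the two pairs of atoms, N3 with C5 and N1 with C4. Two conventions come along for the numbers. Unless the sentence names something else, read every energy as electronic energy at B3LYP-D3(BJ)/def2-SVP in the gas phase and every barrier as measured from the complex of the two partners. Also, by bond order is meant the Wiberg bond order in the IAO basis.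

How far apart do N3 and C5, and N1 and C4, stand on the climb? At 24% of the stretch of the path in which the bonds change, the electronic energy at B3LYP-D3(BJ)/def2-SVP in the gas phase is 19.7 kcal/mol above the complex of the two partners, with N3-C5 at 2.29 Å (bond order 0.20), N1-C4 at 2.17 Å (0.26).

Where on the path does the transition state lie? The transition state comes at 30% of the stretch of the path in which the bonds change.

How high is it? The climb comes out as a 20.0 kcal/mol barrier above the complex of the two partners, in electronic energy at B3LYP-D3(BJ)/def2-SVP in the gas phase. Computed beside it is a 24.5 kcal/mol barrier above the complex of the two partners, in electronic energy at ωB97M-V/def2-TZVP//B3LYP-D3(BJ)/def2-SVP in the gas phase.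

And how far have the forming bonds come at the transition state? At the transition state the two forming bonds stand, on average, at 22% of their change in bond order; under 40% counts as early and over 60% as late, so it is early; the per cent of the stretch measures something else, the place on the way. Along the path the bonds change in one stage.

Where do N3 and C5, and N1 and C4, stand on the other side of the transition state? At 49% of the stretch of the path in which the bonds change, the electronic energy at B3LYP-D3(BJ)/def2-SVP in the gas phase is 13.1 kcal/mol above the complex of the two partners, with N3-C5 at 2.06 Å (bond order 0.49), N1-C4 at 1.84 Å (0.67).

From the point at 49% of that stretch the energy has 76.1 kcal/mol yet to fall to the minimum at the product end of the path. The calculation gives a reaction energy of -63.0 kcal/mol between the minima at the two ends of the path, in electronic energy at B3LYP-D3(BJ)/def2-SVP in the gas phase.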